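How high is the barrier of the step below?

The reaction as drawn is `c1ccnc(c1)C(N(c1[c:7]c(c(cc1)Br)OC)C[CH:2]=[CH2:5])=O>>c1c(C(=O)N2c3ccc(Br)c([c:7]3[CH2:5][CH:2]C2)OC)nccc1`. In kind, the step is a six-membered ring closure by an aryl radical on an allyl group.

Which bonds have to change? One bond forms: C5-C7, between the terminal methylene carbon C5 of the allyl group and the ring carbon C7, which bears the unpaired electron in the reactant. No bond breaks as drawn. C5-C2, the double bond of the allyl group, drops to a single bond, and the unpaired electron stands on C2 in the product.

What sits next to the reacting atoms? C7 lies between the ring carbon with the methoxy group and the ring carbon with the nitrogen. That nitrogen carries the allyl group through a methylene carbon, and also a carbonyl group joined to a pyridine ring. The bromine stands on the ring carbon beyond the methoxy group. C2 carries one hydrogen and C5 two.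

How long are the two bonds at the saddle point? The computed structure shows a C5-C7 length of 2.28 Å in the transition state, alongside C5-C2 at 1.35 Å at the saddle. For comparison, the two other structures have C5-C2 at 1.32 Å at the path's start and C5-C2 at 1.49 Å at the path's product end. The new ring carries C5-C7 measuring 1.51 Å at the end of the path.

How high is the climb to the transition state? For the energies, gas-phase free energy (1 atm, 298 K, low modes after Grimme) is meant, measured from the minimum at the start of the path. The origin of both geometries and energies is a neural network potential, OrbMol v2. The step has a barrier of 8.6 kcal/mol. The path was followed from a single initial conformer.

And what separates the two sides of the step? For the product, the calculation finds a reaction energy of -36.7 kcal/mol, between the minima at either end. The potential approximates ωB97M-V in def2-TZVPD.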